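What can be trusted before any calculation? Only what the drawings show, so that comes first. In the azide `Cc1ccc([N:8]=[N+:6]=[N-:9])cc1` an aryl ring carrying a methyl group sits on N8, N6 stands in the middle of the chain, and N9 is the terminal nitrogen with nothing on it. In the alkene `O=[N+]([O-])[CH:3]=[CH2:2]` the nitro group sits on C3, and C2 is the unsubstituted methylene end. What the drawings leave open is which end meets which. Two pairings exist, and either way the product is a ring of five atoms.

The first is drawn as `Cc1ccc([N:8]=[N+:6]=[N-:9])cc1.O=[N+]([O-])[CH:3]=[CH2:2]>>Cc1ccc([N:8]2[N:6]=[N:9][CH2:2][C@H:3]2[N+](=O)[O-])cc1`. Here N8-C3 forms and N9-C2 forms, putting the substituted carbon at the substituted nitrogen. C3-C2 drops to a single bond, and so does N8-N6. The second is drawn as `Cc1ccc([N:8]=[N+:6]=[N-:9])cc1.O=[N+]([O-])[CH:3]=[CH2:2]>>Cc1ccc([N:8]2[N:6]=[N:9][C@@H:3]([N+](=O)[O-])[CH2:2]2)cc1`. Here N8-C2 forms and N9-C3 forms, putting the substituted carbon at the terminal nitrogen, and C2-C3 drops to a single bond, as does N8-N6. The two products differ in where the nitro-bearing carbon ends up: beside the aryl-bearing nitrogen in the first, beside the terminal nitrogen in the second.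

What might the structures alone suggest? The forecaster reasoned that electrons would flow from the azide into the alkene. It argued that the nitro group would leave C2 as the site open to nucleophiles. It thought that the aryl ring would feed electron density into N8, and that N8 would be the nucleophilic end of the azide. The forecaster judged that pairing N8 with C2 would be the matched arrangement. The other pairing should suffer a mismatch in polarization and a penalty from the ring and the nitro group on adjacent positions. The forecaster expected that the path with the substituted carbon at the terminal nitrogen would have the lower barrier, and it guessed a figure for the gap.

Unless something else is named, an energy here is an electronic energy at ωB97M-V/def2-TZVP on geometries from B3LYP-D3(BJ)/def2-SVP in the gas phase and a barrier is counted from the separated molecules. Now to the two barriers: the blind forecast that the substituted carbon at terminal nitrogen path would have the lower barrier holds: the barrier in electronic energy above the separated molecules at ωB97M-V/def2-TZVP//B3LYP-D3(BJ)/def2-SVP in the gas phase on the substituted carbon at substituted nitrogen path, 16.0 kcal/mol, is higher than that on the substituted carbon at terminal nitrogen path, 14.7 kcal/mol. The blind forecast of 2.5 kcal/mol for the gap by which the substituted carbon at terminal nitrogen path would lie below the other, both barriers taken in electronic energy above the separated molecules at ωB97M-V/def2-TZVP//B3LYP-D3(BJ)/def2-SVP in the gas phase, came out 1.2 kcal/mol too large, which counts as a hit.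

Two heights still say nothing about the structures behind them. How far apart are the reacting atoms at each saddle point? One path shows N8-C3 at 2.19 Å and N9-C2 at 1.98 Å at the transition state of the substituted carbon at substituted nitrogen path. The other shows N8-C2 at 2.01 Å and N9-C3 at 2.20 Å at the transition state of the substituted carbon at terminal nitrogen path.

Setting the two paths side by side, the substituted carbon at terminal nitrogen path is favoured over the substituted carbon at substituted nitrogen path, of the paths computed. The barrier in electronic energy above the separated molecules at ωB97M-V/def2-TZVP//B3LYP-D3(BJ)/def2-SVP in the gas phase of the substituted carbon at terminal nitrogen path lies 1.3 kcal/mol below that of the substituted carbon at substituted nitrogen path. That verdict belongs to ωB97M-V/def2-TZVP, and only part of the levels tried name the same path.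

What, then, sets the two saddle points apart? Distances need a measure of bonding beside them. The bond orders are of Wiberg's kind, in the IAO basis, at B3LYP-D3(BJ)/def2-SVP. The mean share of their change in bond order that the two forming bonds have made at the transition state of the substituted carbon at substituted nitrogen path, 37%, and that at the transition state of the substituted carbon at terminal nitrogen path, 37%, are about the same. And how evenly do the two new bonds share that progress within each path? The synchronicity at the transition state of the substituted carbon at substituted nitrogen path, 0.78, is smaller than that at the transition state of the substituted carbon at terminal nitrogen path, 0.86. On the first path the answer has a direction: N9-C2 is further along than N8-C3 at the transition state of the substituted carbon at substituted nitrogen path. Where do these saddle points stand along the road from reactants to products? The transition state is early in both paths.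

Two questions remain for a sceptic: the products, and the level. Turning to the products, the reaction energy in electronic energy between the separate, relaxed molecules of the two sides at ωB97M-V/def2-TZVP//B3LYP-D3(BJ)/def2-SVP in the gas phase on the substituted carbon at substituted nitrogen path, -32.0 kcal/mol, is lower than that on the substituted carbon at terminal nitrogen path, -29.3 kcal/mol. And at the level that supplied the geometries, what becomes of the two barriers? The barrier in electronic energy above the separated molecules at B3LYP-D3(BJ)/def2-SVP in the gas phase on the substituted carbon at substituted nitrogen path, 9.5 kcal/mol, and that on the substituted carbon at terminal nitrogen path, 10.0 kcal/mol, are about the same.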